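Which groups sit on the reacting atoms? The drawn reaction is `CC(C)/[CH:7]=[S+:3]/[O-:6].FC(F)(F)[CH:5]=[CH2:4]>>CC(C)[C@@H:7]1[S:3][O:6][C@@H:5](C(F)(F)F)[CH2:4]1`. The isopropyl group stands on C7, which is joined to S3, and S3 carries O6. In the other partner the trifluoromethyl group stands on C5, while C4 is a methylene end. Two bonds form, C7-C4 and O6-C5. C7-S3 drops to a single bond, and C4-C5 drops to a single bond. The product is a ring of five atoms: S3, O6, C5, C4 and C7.

The step drawn here, read from left to right, is a 1,3-dipolar cycloaddition of a sulfine (a thiocarbonyl oxide) to an alkene.

What can the drawing leave open? It leaves open how high the saddle point stands and how much energy the ring closure releases. The forecaster reasoned that the sulfine would be a sluggish dipole and that the alkene would be electron-poor. It expected ring formation to cost something through pyramidalization at sulfur, but that premise is mistaken: S3 stays bonded only to C7 and O6, and it is the reacting carbons that pyramidalize. The forecaster reasoned that two pi bonds would be traded for two sigma bonds. It expected the weak sulfur-oxygen single bond and some tension in the ring to keep the energy release smaller than for rings of carbon alone.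

A height needs a convention, and here energies are given in electronic energy at ωB97M-V/def2-TZVP//B3LYP-D3(BJ)/def2-SVP in the gas phase, unless something else is named, and a barrier is counted from the separated molecules. On that footing the saddle point carries a barrier in electronic energy above the separated molecules at ωB97M-V/def2-TZVP//B3LYP-D3(BJ)/def2-SVP in the gas phase that comes to 19.5 kcal/mol. As for the height, the blind forecast of 17.0 kcal/mol for the barrier in electronic energy above the separated molecules at ωB97M-V/def2-TZVP//B3LYP-D3(BJ)/def2-SVP in the gas phase lies 2.5 kcal/mol under the calculated value.

Is electronic energy the only kind worth asking about? The next kind brings a barrier in electronic energy with zero-point energy above the separated molecules at ωB97M-V/def2-TZVP//B3LYP-D3(BJ)/def2-SVP in the gas phase that comes to 20.9 kcal/mol. The enthalpy of activation is the heat content of the saddle point minus that of the starting molecules, with vibrational and thermal energy counted in. For that quantity the calculation has a barrier in enthalpy above the separated molecules at ωB97M-V/def2-TZVP//B3LYP-D3(BJ)/def2-SVP in the gas phase that comes to 20.2 kcal/mol. What does free energy say? The harmonic treatment brings a barrier in free energy (harmonic, 1 atm) above the separated molecules at ωB97M-V/def2-TZVP//B3LYP-D3(BJ)/def2-SVP in the gas phase that comes to 34.1 kcal/mol. Do the low modes matter? Their treatment after Grimme brings a barrier in free energy (low modes after Grimme, 1 atm) above the separated molecules at ωB97M-V/def2-TZVP//B3LYP-D3(BJ)/def2-SVP in the gas phase that comes to 34.9 kcal/mol. And the standard state? The same treatment of low modes has a barrier in free energy (low modes after Grimme, 1 M) above the separated molecules at ωB97M-V/def2-TZVP//B3LYP-D3(BJ)/def2-SVP in the gas phase that comes to 33.0 kcal/mol.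

From where should the count start? A second zero brings a barrier in electronic energy above the complex of the two partners at ωB97M-V/def2-TZVP//B3LYP-D3(BJ)/def2-SVP in the gas phase that comes to 21.5 kcal/mol. In free energy with low modes after Grimme, the complex as zero brings a barrier in free energy (low modes after Grimme, 1 atm) above the complex of the two partners at ωB97M-V/def2-TZVP//B3LYP-D3(BJ)/def2-SVP in the gas phase that comes to 24.2 kcal/mol.

Where does the step lead?

The step has a -36.3 kcal/mol reaction energy in electronic energy between the separate, relaxed molecules of the two sides at ωB97M-V/def2-TZVP//B3LYP-D3(BJ)/def2-SVP in the gas phase. The blind forecast of -26.0 kcal/mol for the reaction energy in electronic energy between the separate, relaxed molecules of the two sides at ωB97M-V/def2-TZVP//B3LYP-D3(BJ)/def2-SVP in the gas phase lies 10.3 kcal/mol over the calculated value. The path has a -33.0 kcal/mol reaction energy in electronic energy between the minima at the two ends of the path at ωB97M-V/def2-TZVP//B3LYP-D3(BJ)/def2-SVP in the gas phase. The geometry level has a -40.3 kcal/mol reaction energy in electronic energy between the minima at the two ends of the path at B3LYP-D3(BJ)/def2-SVP in the gas phase.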